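`[H]/N=[CH:3]\[C:4](=N/[H])[NH:8]/[N:9]=N\C`

The ring in which the bonds change is made up, at the saddle point, of the four reacting atoms C3, C4, N8 and N9, in the step `[H]/N=[CH:3]\[C:4](=N/[H])[NH:8]/[N:9]=N\C>>[H]/N=[CH:3]\[N:9]=N\C.N=[C:4]=[NH:8]`. What changes in this step is this: a carbon-nitrogen bond forms, a carbon-carbon bond breaks, a nitrogen-nitrogen bond breaks and a carbon-nitrogen single bond becomes a double bond; the class of this step holds steps that start from one molecule, taken from a public data set and computed anew, that share one pattern of such changes with it. The class takes in which changing bonds share an atom and leaves out all else in a structure; in size the members go up to 9 non-hydrogen atoms. The reactant is a single open chain. C3 carries one hydrogen and a double bond to an imine nitrogen that bears a hydrogen of its own. Its neighbour C4 carries a double bond to a second imine nitrogen, also with a hydrogen, and a single bond to N8. N8 bears one hydrogen and is singly bonded to N9. N9 is doubly bonded to the next nitrogen, and that nitrogen carries a methyl group. N8, N9 and this third nitrogen form a chain of three nitrogen atoms. In the step, C4-C3 breaks, N8-N9 breaks, C3-N9 forms, and N8-C4 rises to a double bond. One molecule gives two. In `[H]/N=[CH:3]\[N:9]=N\C`, C3 now bears N9 in place of C4, and N9 is bonded to carbon in place of nitrogen at that position. In `N=[C:4]=[NH:8]`, a carbodiimide, C4 now bears two double bonds to nitrogen, one of them to N8. In this class one molecule passes through the saddle point; level, geometries and harmonic frequencies: B3LYP-D3(BJ)/def2-SVP, gas phase; both barriers count from the minimum at the reactant end of the path. Vibrations keep half a quantum each even at absolute zero: the zero-point energy; its change on the way to the saddle point goes into the barrier. In electronic energy the barrier is 69.2 kcal/mol, with zero-point energy 66.1 kcal/mol: this step's correction comes to -3.1 kcal/mol. In the 55 steps counted for this class the median correction is -3.0 kcal/mol, four in five from -3.9 kcal/mol to -1.9 kcal/mol; this step's correction lies inside that range. An estimate for a further step of the class: its electronic barrier with 3.0 kcal/mol taken off, give or take 1.1 kcal/mol; at least four counted steps in five bear that out. On this step the rule predicts 66.2 kcal/mol, the calculation finds 66.1 kcal/mol, 0.1 kcal/mol away, inside the margin.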